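In `C[S@+:7]([CH2-:6])[CH2:8]/[CH:2]=[CH:5]/C>>C[S:7][CH2:6][C@H:5](C)[CH:2]=[CH2:8]`, sulfur S7 of the reactant carries a formal positive charge and three carbon groups: a methyl group, the methylene carbon C6 with a formal negative charge, and the allylic methylene carbon C8. C8 is joined to C2, C2 is double-bonded to C5, and C5 bears a methyl group. Comparing the two sides, C5-C6 forms and C8-S7 breaks, C2-C8 rises to a double bond, and C5-C2 drops to a single bond. The product carries no formal charges. At the transition state the reacting atoms form a ring of five atoms. The step drawn here, read from left to right, is a [2,3]-sigmatropic rearrangement of an allylic sulfonium or ammonium ylide.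

From the structures one would expect a well organised early transition state. The forecaster reasoned that a nucleophilic ylide lone pair would ease the attack on C5. The methyl group on C5 was expected to push the barrier up. The forecaster argued that a charge-separated ylide would be a high-energy species. Loss of that charge separation should release energy, and the exchange of a weak carbon-sulfur bond for a strong carbon-carbon bond should do the same.

For the numbers that follow, unless something else is named, an energy here is an electronic energy at ωB97M-V/def2-TZVP on geometries from B3LYP-D3(BJ)/def2-SVP in the gas phase, and a barrier is counted from the reactant at its lowest located minimum. The calculation gives a barrier of 6.0 kcal/mol in electronic energy above the reactant at its lowest located minimum at ωB97M-V/def2-TZVP//B3LYP-D3(BJ)/def2-SVP in the gas phase. Concerning the height of this saddle point, the blind forecast of 15.0 kcal/mol for the barrier in electronic energy above the reactant at its lowest located minimum at ωB97M-V/def2-TZVP//B3LYP-D3(BJ)/def2-SVP in the gas phase came out 9.0 kcal/mol too high.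

Zero-point energy is the vibrational energy that a molecule keeps even at absolute zero. With that term the step shows a barrier of 5.5 kcal/mol in electronic energy with zero-point energy above the reactant at its lowest located minimum at ωB97M-V/def2-TZVP//B3LYP-D3(BJ)/def2-SVP in the gas phase. Next on the ladder comes a barrier of 5.1 kcal/mol in enthalpy above the reactant at its lowest located minimum at ωB97M-V/def2-TZVP//B3LYP-D3(BJ)/def2-SVP in the gas phase. Going from electronic energy to enthalpy at B3LYP-D3(BJ)/def2-SVP in the gas phase moves the barrier, counted from the reactant at its lowest located minimum, by 0.9 kcal/mol, which counts as about the same. Free energy with harmonic modes yields a barrier of 6.0 kcal/mol in free energy (harmonic, 1 atm) above the reactant at its lowest located minimum at ωB97M-V/def2-TZVP//B3LYP-D3(BJ)/def2-SVP in the gas phase. A separate treatment of the low modes gives a barrier of 5.8 kcal/mol in free energy (low modes after Grimme, 1 atm) above the reactant at its lowest located minimum at ωB97M-V/def2-TZVP//B3LYP-D3(BJ)/def2-SVP in the gas phase. The other standard state gives a barrier of 6.0 kcal/mol in free energy (harmonic, 1 M) above the reactant at its lowest located minimum at ωB97M-V/def2-TZVP//B3LYP-D3(BJ)/def2-SVP in the gas phase, and with the low modes treated apart a barrier of 5.8 kcal/mol in free energy (low modes after Grimme, 1 M) above the reactant at its lowest located minimum at ωB97M-V/def2-TZVP//B3LYP-D3(BJ)/def2-SVP in the gas phase.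

A further question is where the count begins. The reactant at its lowest located minimum is one zero, and the minimum at the reactant end of the path is another. From that second zero the calculation finds a barrier of 6.0 kcal/mol in electronic energy above the minimum at the reactant end of the path at ωB97M-V/def2-TZVP//B3LYP-D3(BJ)/def2-SVP in the gas phase.

What remains is where the step leads. The path shows a -51.4 kcal/mol reaction energy in electronic energy between the minima at the two ends of the path at ωB97M-V/def2-TZVP//B3LYP-D3(BJ)/def2-SVP in the gas phase. The calculation adds a -52.3 kcal/mol reaction energy in electronic energy between the minima at the two ends of the path at B3LYP-D3(BJ)/def2-SVP in the gas phase. The step has a -51.8 kcal/mol reaction energy in electronic energy between the separate, relaxed molecules of the two sides at ωB97M-V/def2-TZVP//B3LYP-D3(BJ)/def2-SVP in the gas phase. The blind forecast of -45.0 kcal/mol for the reaction energy in electronic energy between the separate, relaxed molecules of the two sides at ωB97M-V/def2-TZVP//B3LYP-D3(BJ)/def2-SVP in the gas phase came out 6.8 kcal/mol too high.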